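Bonds first, so look at what you have to account for today: `C[C@@H:8]1[O:6][CH:1]=[C:4]1OC(F)(F)F>>C/[CH:8]=[C:4](\OC(F)(F)F)[CH:1]=[O:6]`. Which bonds must be made and which broken? O6-C8 breaks. O6-C1 rises to a double bond. C4-C8 rises to a double bond. C1-C4 drops to a single bond. Do you see a bond between two atoms that were apart in the reactant? You do not: every bond of the product joins atoms that are already bonded in the reactant.

Now read the reactant slowly. It holds a four-membered ring of one oxygen and three carbons. Walk round it with me. O6 is the ring oxygen, bonded to C1 and to C8. C1 carries one hydrogen and is double-bonded to C4. C4 carries the trifluoromethoxy group through that group's oxygen, and it is singly bonded to C8. C8 carries a methyl group and one hydrogen, and it is the one stereocentre of the reactant. Every ring atom carries a changing bond.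

What do you get once the link between O6 and C8 has gone? You get an open chain: the methyl group on C8, C8 double-bonded to C4, C4 singly bonded to C1, and C1 double-bonded to O6. C1 keeps its hydrogen and is now the carbon of an aldehyde group. C4 keeps the trifluoromethoxy group, and none of the bonds of that group changes. Count the drawn double bonds: one in the reactant, two in the product, and the ring is gone. The stereocentre is gone as well. The product is drawn with the methyl group on C8 cis to the trifluoromethoxy group on C4, and that places the aldehyde group opposite the methyl group.

How high is the barrier to this ring opening?

Energies are electronic, at B3LYP-D3(BJ)/def2-SVP; the barrier is counted from the minimum at the reactant end of the path; each number in a solvent rests on single points at the gas-phase geometries and is set against the gas phase; 0.5 kcal/mol or less counts as about the same. For this step the calculation finds a barrier of 22.3 kcal/mol in the gas phase. For acetonitrile, the conductor-like model lowers the barrier by 1.3 kcal/mol; SMD lowers it by 1.0 kcal/mol. For toluene, the conductor-like model lowers the barrier by 0.7 kcal/mol; SMD lowers it by 0.5 kcal/mol: the second counts as about the same as in the gas phase. In the conductor-like model the barrier comes out 0.6 kcal/mol lower in acetonitrile than in toluene. By charge is meant the IAO charge. The labelled atoms are the ring atoms C1, C4, O6 and C8 as drawn: O6-C8 breaks, O6-C1 rises to a double bond, C4-C8 rises to a double bond and C1-C4 drops to a single bond. At the transition state the labelled atoms bear about as much charge, signs aside, as at the reactant end of the path. Of every 100 steps computed alike whose labelled atoms bear about as much charge, signs aside, at the transition state, acetonitrile in the conductor-like model lowers the barrier in 48, leaves it about the same in 35 and raises it in 17: this step is one of the 48 with the lower barrier; in SMD acetonitrile lowers this step's barrier.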